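Reaction `C[NH:8][CH2:6][NH:1][CH3:7]>>[NH:1]=[CH2:6].C[NH:8][CH3:7]`: make C7-N8, break C7-N1 and C6-N8, and C6-N1 ends up double. In this step, as in every member of its class, a carbon-nitrogen bond forms, two carbon-nitrogen bonds break and a carbon-nitrogen single bond becomes a double bond; the members are steps that start from one molecule, all from a public data set and recomputed here. In the steps of one class the same bonds change and the same ones share an atom; the members have at most 10 non-hydrogen atoms. The reactant is bis(methylamino)methane, an open chain of five heavy atoms with no charge and no multiple bond. C6 is a methylene carbon bonded to N1 and N8, so it carries two hydrogens and two nitrogens. Each nitrogen is a secondary amine nitrogen with one hydrogen and one methyl group. On N1 that methyl is C7, with its three hydrogens; on N8 it is unlabelled. The drawing is symmetric about C6, so the labels pick out one of two identical sides. At the saddle point the reacting atoms C6, N1, C7 and N8 form a ring of four atoms. One molecule gives two. New in the products: methanimine, with a double bond between C6 and N1 and one hydrogen on N1, and dimethylamine, where N8 bears C7, the other methyl and its hydrogen. Gas phase, electronic energies, barriers from the minimum at the reactant end of the path; the geometries come from B3LYP-D3(BJ)/def2-SVP. This step's barrier reads 91.9 kcal/mol at M06-2X/def2-TZVP and 90.0 kcal/mol at ωB97M-V/def2-TZVP, a move by -1.9 kcal/mol. In its class, 162 steps computed alike, the same change comes to -1.2 kcal/mol in the median and to between -1.9 kcal/mol and -0.5 kcal/mol in eight of ten: this step lies at the lower edge of that span. For a next step computed alike expect the barrier at ωB97M-V/def2-TZVP within 0.7 kcal/mol of its barrier at M06-2X/def2-TZVP plus the class's median: the sum lay that near in eight of ten or more of the steps counted. This step's own barriers, 91.9 kcal/mol at M06-2X/def2-TZVP and 90.0 kcal/mol at ωB97M-V/def2-TZVP, differ by 1.9 kcal/mol; the class's median added gives a sum of 90.7 kcal/mol, 0.7 kcal/mol away: within the allowance. This step belongs to the 162 steps counted.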